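`CC[C:9]#[N+:4][N-:1]C.[CH2:3]=[O:8]`

An ethyl group sits on C9 and a methyl group on N1 of the nitrile imine `CC[C:9]#[N+:4][N-:1]C`, in which N4 carries a formal positive charge and N1 a formal negative charge. The partner `[CH2:3]=[O:8]` is formaldehyde, with two hydrogens on C3 and a double bond from C3 to O8. The product is `CC[C:9]1=[N:4][N:1](C)[CH2:3][O:8]1`. As drawn, from left to right, this step is a 1,3-dipolar cycloaddition of a nitrile imine to a carbonyl group. In the nitrile imine, C9 is the carbon at one end of the three-atom chain and N1 is the nitrogen at the other, with N4 in the middle. Two new bonds appear on the product side: C9-O8 forms from the ethyl-bearing carbon to the oxygen of formaldehyde, and N1-C3 forms from the methyl-bearing nitrogen to the carbon of formaldehyde. The ring that closes has five members: C9, N4, N1, C3 and O8. O8-C3 drops to a single bond. C9-N4, a triple bond in the nitrile imine, is a double bond in the product. No pair of atoms loses its bond outright, and the product carries no formal charges. Both levels are run on one set of geometries, from B3LYP-D3(BJ)/def2-SVP; reaction energies are differences between the separate, relaxed molecules of the two sides; the energies are electronic, in the gas phase. From B3LYP-D3(BJ)/def2-SVP to ωB97M-V/def2-TZVP this step's reaction energy goes from -59.0 kcal/mol to -65.4 kcal/mol; that is a shift of -6.4 kcal/mol. Within the class, over 67 counted steps, the shift has its median at -5.9 kcal/mol; -7.6 kcal/mol to -4.9 kcal/mol holds eight of ten; this step, one of those counted, lies inside that span. As to a further step of the class, take 5.9 kcal/mol off the value at B3LYP-D3(BJ)/def2-SVP, and the result estimates its reaction energy at ωB97M-V/def2-TZVP; the margin is 1.7 kcal/mol, as far as that span reaches from the median; the margin tells how well the one level can stand in for the other in this class, not how accurate either is. Worked on this step, -59.0 kcal/mol less 5.9 kcal/mol makes -64.9 kcal/mol; the value computed at ωB97M-V/def2-TZVP is -65.4 kcal/mol, a gap of 0.5 kcal/mol, inside the margin.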